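Which bonds have to be made and which broken in `C[S@:3]([CH2:7][CH3:4])=[N:9]C(=O)OC(F)F>>[CH2:4]=[CH2:7].C[S:3][NH:9]C(=O)OC(F)F`?

H4-N9 has to form, while H4-C4 and C7-S3 have to break. The step drawn here, read from left to right, is a syn elimination of a sulfilimine over five centres, the nitrogen taking the beta hydrogen, giving an alkene and a sulfenamide. The reactant is `[CH3:4][CH2:7][S@@:3](C)=[N:9]C(=O)OC(F)F`. Its sulfur, S3, is drawn as a stereocentre and carries three groups: a methyl group, an ethyl group attached through C7, and N9, joined by a bond drawn double. C4 is the methyl end of that ethyl group and bears H4 beside two further hydrogens. N9 carries no hydrogen in the reactant. Its other bond goes to a carbonyl carbon, and the single-bonded oxygen on that carbon holds a carbon with two fluorines and one hydrogen. The product side has two separate molecules. One is ethene, `[CH2:4]=[CH2:7]`, made of C4 and C7 with two hydrogens on each, and C4-C7 rises to a double bond. The other is the sulfenamide `C[S:3][NH:9]C(=O)OC(F)F`. In it S3 has two neighbours, the methyl carbon and N9, with a sulfur-nitrogen bond drawn single and no stereo mark at sulfur. N9 bears the former H4 and the carbonyl carbon.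

The energies are electronic, in the gas phase; one set of geometries, optimised at B3LYP-D3(BJ)/def2-SVP, serves both levels; a reaction energy is the difference between the separate, relaxed molecules of the two sides. This step's reaction energy reads 0.8 kcal/mol at M06-2X/def2-TZVP and 1.7 kcal/mol at ωB97M-V/def2-TZVP: the reaction energy shifts by +0.9 kcal/mol. Over 95 counted steps of this class, the shift has a median of +1.0 kcal/mol, eight of ten from +0.6 kcal/mol to +1.4 kcal/mol; among those counted, this step lies inside that span. With a further step of this class in hand, add 1.0 kcal/mol to the value at M06-2X/def2-TZVP, and the result estimates that step's reaction energy at ωB97M-V/def2-TZVP, allowing 0.4 kcal/mol, as far as that span reaches from the median; what the margin covers is the shift's spread among the counted steps, not the error of either level. On this step: 0.8 kcal/mol plus 1.0 kcal/mol gives 1.8 kcal/mol; the value computed at ωB97M-V/def2-TZVP is 1.7 kcal/mol, 0.1 kcal/mol away, inside the margin; without the median shift the two values lie 0.9 kcal/mol apart.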